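`CC[C@:8]1(C2CCCC2)[CH2:4][C:2](=O)[O:5]1>>CC[C:8](C1CCCC1)=[O:5].O=[C:2]=[CH2:4]`

`CC[C@@:8]1(c2ccccc2OC)[CH2:4][C:2](=O)[O:5]1>>CC[C:8](c1ccccc1OC)=[O:5].O=[C:2]=[CH2:4]`

Taken from left to right as drawn, each of the two reactions is a [2+2] cycloreversion of a beta-lactone to a ketene and a carbonyl compound.

Both the cyclopentyl member and the 2-methoxyphenyl member start from a single molecule built on a four-membered lactone ring. Its ring atoms are C8, C4, C2 and O5: C4 is a methylene carbon, C2 is the carbonyl carbon, and O5 is bonded to both C2 and C8. C8 also carries an ethyl group. The right-hand side of each reaction has two separate molecules. One is ketene, made up of C4, C2 and the carbonyl oxygen on C2, and it is the same molecule for both members. The other is a ketone with C8 as its carbonyl carbon and O5 as its carbonyl oxygen. Two bonds are gone on the right: C4-C8 and O5-C2. C4-C2 rises to a double bond, and C8-O5 rises to a double bond. The one group that is changed is the remaining substituent on C8: a cyclopentyl ring in the cyclopentyl member, a 2-methoxyphenyl ring in the 2-methoxyphenyl member. On the left-hand side it sits directly on C8, one of the atoms whose bonds change. On the right-hand side it sits on that same atom, now the ketone's carbonyl carbon, and the ketene holds no part of it. The methoxy group stands further off, on the benzene ring carbon next to the one attached to C8.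

A difference of 1.0 kcal/mol or less is too close to call; above that, the lower reaction energy is the more negative or less positive one; for both members the reaction energy is taken between the separate, relaxed molecules of the two sides, right-hand side less left-hand side; only the level changes; the reaction energies stay electronic and in the gas phase; structures are not part of the comparison: reactants and products are those optimised at B3LYP-D3(BJ)/def2-SVP for both levels.

The reaction energies at B3LYP-D3(BJ)/def2-SVP are 27.4 kcal/mol (the cyclopentyl member) and 28.5 kcal/mol (the 2-methoxyphenyl member): the cyclopentyl member is lower in reaction energy by 1.1 kcal/mol.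

At B3LYP-D3(BJ)/def2-TZVP the cyclopentyl member shows a reaction energy of 21.5 kcal/mol, the 2-methoxyphenyl member one of 23.2 kcal/mol; the cyclopentyl member's reaction energy is the lower of the two, by 1.7 kcal/mol.

On paper, the 2-methoxyphenyl member's reaction forwards and the cyclopentyl member's backwards add up to an exchange, whose energy is the 2-methoxyphenyl member's reaction energy less the cyclopentyl member's.

The cyclopentyl member's reaction energy shifts by -5.9 kcal/mol between B3LYP-D3(BJ)/def2-SVP and B3LYP-D3(BJ)/def2-TZVP; the 2-methoxyphenyl member's shifts by -5.3 kcal/mol: the difference goes from +1.1 kcal/mol to +1.7 kcal/mol, a change of 0.6 kcal/mol.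

In this class, where 170 pairs of 138 reactions are counted, one reaction energy shifts by 5.8 kcal/mol and a pair's difference by 0.3 kcal/mol (median sizes); in eight pairs out of ten the difference changes by 0.8 kcal/mol at most; a lower member can be named at B3LYP-D3(BJ)/def2-SVP in 136 pairs: at B3LYP-D3(BJ)/def2-TZVP the same member is lower in 131, the other in none, and the call is too close in 5; the pairs counted for the class include this pair.

For one more pair from the class, carry the difference at B3LYP-D3(BJ)/def2-SVP over unchanged; eight times out of ten the difference at B3LYP-D3(BJ)/def2-TZVP lies within 0.8 kcal/mol of that; in 131 of the 136 ranked pairs the lower member stays the same; for a single reaction energy the median shift is 5.8 kcal/mol: at least twice a difference's 0.3 kcal/mol; agreement between the two settings is counted; the accuracy of either level is a separate matter.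

This pair: a change of 0.6 kcal/mol in the difference, within the 0.8 kcal/mol that covers eight pairs in ten; and the cyclopentyl member keeps the lower reaction energy from B3LYP-D3(BJ)/def2-SVP to B3LYP-D3(BJ)/def2-TZVP.

How often such an estimate holds was counted on some computed cases of the class; for further cases it may hold less often.

With the geometries unchanged, a better level, ωB97M-V/def2-TZVP, gives reaction energies of +28.4 kcal/mol for the cyclopentyl member and +30.6 kcal/mol for the 2-methoxyphenyl member.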